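`C[C@@]1([N+](=O)[O-])C[C@@H:4]2[C:8](=O)[O:1][C@H:7]1[CH:6]=[CH:9]2>>O=[C:8]=[O:1].C[C@@]1([N+](=O)[O-])C[CH:4]=[CH:9][CH:6]=[CH:7]1` and `C[C@@]1(c2ccccc2)C[C@@H:4]2[C:8](=O)[O:1][C@H:7]1[CH:6]=[CH:9]2>>O=[C:8]=[O:1].C[C@@]1(c2ccccc2)C[CH:4]=[CH:9][CH:6]=[CH:7]1`.

One class holds both reactions shown: taken from left to right as drawn, either one is a retro-Diels-Alder loss of carbon dioxide from the bicyclic adduct of a 2-pyrone and an alkene.

The nitro member and the phenyl member share one skeleton and one set of bond changes. On the left-hand side of each stands a single bicyclic molecule, whose bridgeheads C4 and C7 are joined by three bridges of two atoms each. One bridge is C8 and O1, with C8 on C4, O1 on C7, and a second oxygen double-bonded to C8. Another is the double bond C9-C6, with C9 on C4 and C6 on C7. The third is a methylene carbon on C4 and, on C7, the ring carbon that carries the methyl group. On the right-hand side of each stand two molecules. One is carbon dioxide. The other is a carbocycle of six ring atoms with two carbon-carbon double bonds. C4-C8 breaks and C7-O1 breaks. C4-C9 rises to a double bond, C6-C7 rises to a double bond, and O1-C8 rises to a double bond, while C9-C6 drops to a single bond. The one group that is changed is a nitro group in the nitro member and a phenyl group in the phenyl member. On both sides it stands on the carbon that carries the methyl group. That carbon is bonded to C7, which places the group next to an atom whose bonds change and on none of them.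

Gas phase and electronic energy are common to the four reaction energies; the structures of reactants and products were optimised once, at B3LYP-D3(BJ)/def2-SVP, and both levels use them; either member's reaction energy is a difference between the separate, relaxed molecules of the two sides: right-hand side less left-hand side; which member has the lower, that is the more negative, reaction energy is said only for differences above 1.0 kcal/mol.

Taken at B3LYP/def2-SVP, the reaction energy is -11.9 kcal/mol in the nitro member's case and -10.7 kcal/mol in the phenyl member's; the difference comes to 1.2 kcal/mol, and the lower value belongs to the nitro member.

At B3LYP-D3(BJ)/def2-SVP, -5.8 kcal/mol is computed as the reaction energy of the nitro member, -4.4 kcal/mol as that of the phenyl member: the nitro member is lower in reaction energy by 1.4 kcal/mol.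

Subtracting the nitro member's reaction energy from the phenyl member's gives the energy of a formal exchange: the phenyl member's reaction forwards, the nitro member's backwards.

The nitro member's reaction energy shifts by +6.1 kcal/mol between B3LYP/def2-SVP and B3LYP-D3(BJ)/def2-SVP; the phenyl member's shifts by +6.3 kcal/mol; the difference between the two changes by 0.2 kcal/mol, from +1.2 kcal/mol to +1.4 kcal/mol.

Within the class (115 counted pairs from 117 reactions), this change of level shifts a reaction energy by 6.0 kcal/mol and the difference within a pair by 0.2 kcal/mol, median sizes; in eight pairs out of ten the difference changes by at most 0.6 kcal/mol; of 59 pairs with a lower member at B3LYP/def2-SVP, that member is still the lower at B3LYP-D3(BJ)/def2-SVP in 47, the other one in none, and the call is too close in 12; the pairs counted for the class include this pair.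

Looking ahead to the next pair of this class, no correction is applied: the difference at B3LYP/def2-SVP is taken over at B3LYP-D3(BJ)/def2-SVP, and eight times out of ten that misses by 0.6 kcal/mol or less; of the 59 ranked pairs the ranking survives in 47; a difference changes by 0.2 kcal/mol in the median, a reaction energy on its own shifts by 6.0 kcal/mol: at least twice as much; what is measured is the change of level, not the error of either level.

This pair: a change of 0.2 kcal/mol in the difference, within the 0.6 kcal/mol that covers eight pairs in ten; the nitro member stays the lower member, at B3LYP/def2-SVP and at B3LYP-D3(BJ)/def2-SVP.

How often such an estimate holds was counted on some computed cases of the class; for further cases it may hold less often.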